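Student: Which number do I quote as the barrier of this step?

Tutor: Start with the drawing: `CC(=O)/[CH:8]=[N+:1](/C)[O-:5].C/[N:9]=[CH:4]/CC(F)(F)F>>CC(=O)[C@@H:8]1[N:1](C)[O:5][C@@H:4](CC(F)(F)F)[N:9]1C`. C8 carries a hydrogen and the acetyl group, and its neighbour N1 carries a methyl group and O5. In the partner, N9 carries a methyl group, and C4 carries a methylene group that bears the trifluoromethyl group. As drawn, from left to right, this step is a 1,3-dipolar cycloaddition of a nitrone to an imine. C8-N9 and O5-C4 are the new bonds, and they close a ring of five atoms. C8-N1 drops to a single bond, and N9-C4 drops to a single bond.

How high is the barrier of this step? In which kind of energy, and at which level, is that height counted? Energies are given in electronic energy at ωB97M-V/def2-TZVP//B3LYP-D3(BJ)/def2-SVP in the gas phase and a barrier is counted from the separated molecules, unless something else is named. On that convention the calculation gives a barrier of 18.5 kcal/mol above the separated molecules, in electronic energy at ωB97M-V/def2-TZVP//B3LYP-D3(BJ)/def2-SVP in the gas phase.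

Now take the kinds of energy one at a time. Zero-point energy comes next, with a barrier of 19.9 kcal/mol above the separated molecules, in electronic energy with zero-point energy at ωB97M-V/def2-TZVP//B3LYP-D3(BJ)/def2-SVP in the gas phase. On the geometry's own level, going from electronic energy to electronic energy with zero-point energy at B3LYP-D3(BJ)/def2-SVP in the gas phase raises the barrier, counted from the separated molecules, by 1.4 kcal/mol. Enthalpy brings a barrier of 19.3 kcal/mol above the separated molecules, in enthalpy at ωB97M-V/def2-TZVP//B3LYP-D3(BJ)/def2-SVP in the gas phase. For the same comparison, going from electronic energy to enthalpy at B3LYP-D3(BJ)/def2-SVP in the gas phase moves the barrier, counted from the separated molecules, by 0.8 kcal/mol: the two values count as about the same. Free energy is the next kind, with a barrier of 33.7 kcal/mol above the separated molecules, in free energy (harmonic, 1 atm) at ωB97M-V/def2-TZVP//B3LYP-D3(BJ)/def2-SVP in the gas phase. On the geometry's own level, going from electronic energy to free energy (harmonic, 1 atm) at B3LYP-D3(BJ)/def2-SVP in the gas phase raises the barrier, counted from the separated molecules, by 15.2 kcal/mol. The treatment of the low modes is a further choice, and it yields a barrier of 34.4 kcal/mol above the separated molecules, in free energy (low modes after Grimme, 1 atm) at ωB97M-V/def2-TZVP//B3LYP-D3(BJ)/def2-SVP in the gas phase.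

The standard state of a free energy for dissolved molecules is the reference concentration at which each species is taken to be present. With the harmonic treatment, the standard state enters as a barrier of 31.8 kcal/mol above the separated molecules, in free energy (harmonic, 1 M) at ωB97M-V/def2-TZVP//B3LYP-D3(BJ)/def2-SVP in the gas phase. With the low modes after Grimme, it enters as a barrier of 32.5 kcal/mol above the separated molecules, in free energy (low modes after Grimme, 1 M) at ωB97M-V/def2-TZVP//B3LYP-D3(BJ)/def2-SVP in the gas phase.

Now keep the structures and vary the method: level after level on the same structures (the saddle point and the minima on both sides, from B3LYP-D3(BJ)/def2-SVP), the barrier in electronic energy above the separated molecules in the gas phase reads 15.0 kcal/mol at B3LYP-D3(BJ)/def2-SVP, 15.1 kcal/mol at B3LYP-D3(BJ)/6-31G(d), 14.5 kcal/mol at M06-2X/6-31G(d), 19.3 kcal/mol at M06-2X/def2-TZVP and 18.5 kcal/mol at ωB97M-V/def2-TZVP. Taken one at a time against the geometry's own level, in electronic energy in the gas phase, the change from B3LYP-D3(BJ)/def2-SVP to B3LYP-D3(BJ)/6-31G(d)//B3LYP-D3(BJ)/def2-SVP moves the barrier, counted from the separated molecules, by 0.1 kcal/mol: the two values count as about the same. Next, in electronic energy in the gas phase, the change from B3LYP-D3(BJ)/def2-SVP to M06-2X/6-31G(d)//B3LYP-D3(BJ)/def2-SVP moves the barrier, counted from the separated molecules, by 0.5 kcal/mol: the two values count as about the same. Last, in electronic energy in the gas phase, the change from B3LYP-D3(BJ)/def2-SVP to M06-2X/def2-TZVP//B3LYP-D3(BJ)/def2-SVP raises the barrier, counted from the separated molecules, by 4.3 kcal/mol.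

Where does the step lead? The path ends in a -15.2 kcal/mol reaction energy between the minima at the two ends of the path, in electronic energy at ωB97M-V/def2-TZVP//B3LYP-D3(BJ)/def2-SVP in the gas phase. The geometry's own level has a -8.2 kcal/mol reaction energy between the minima at the two ends of the path, in electronic energy at B3LYP-D3(BJ)/def2-SVP in the gas phase.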